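Note to self, the step as drawn: `COC(OC)[C:4](/[CH:5]=[N:3]/C)=[N+:9]=[N-:8]>>COC(OC)[c:4]1[cH:5][n:3](C)[n:8][n:9]1`. The step drawn here, read from left to right, is a ring closure of an alpha-diazoimine to a 1,2,3-triazole. C4 carries the dimethoxymethyl group, a carbon with two methoxy groups and one hydrogen. C4 is also the diazo carbon: it is double-bonded to N9, which has the formal plus charge, and N9 is double-bonded to the terminal N8, which has the formal minus charge. C4 is singly bonded to C5, a carbon with one hydrogen, and C5 is double-bonded to N3, the imine nitrogen, which carries a methyl group. The reactant is an open chain with N3 at one end and N8 at the other, linked through C5, C4 and N9. The one bond drawn as new is N3-N8, between the imine nitrogen and the terminal diazo nitrogen. N3-C5 and C4-N9 drop to single bonds and C5-C4 rises to a double bond. New in the product is an uncharged five-membered ring of C4, C5, N3, N8 and N9, where N3 bears the methyl group, C5 and N8. Geometries from B3LYP-D3(BJ)/def2-SVP; on them electronic energies in the gas phase, barriers from the reactant at its lowest located minimum. From B3LYP/def2-SVP to B3LYP-D3(BJ)/def2-SVP this step's barrier goes from 8.4 kcal/mol to 7.8 kcal/mol: by -0.6 kcal/mol. In its class the 92 steps computed alike have a median move of -0.7 kcal/mol; between -1.1 kcal/mol and 0.0 kcal/mol fall eight of ten moves: this step lies inside that span. The class's median added to the barrier at B3LYP/def2-SVP estimates the barrier at B3LYP-D3(BJ)/def2-SVP for a next step computed alike, 0.7 kcal/mol being the allowance: eight of ten or more of the counted steps lay inside. This step's own barriers, 8.4 kcal/mol at B3LYP/def2-SVP and 7.8 kcal/mol at B3LYP-D3(BJ)/def2-SVP, differ by 0.6 kcal/mol; adding the median gives 7.7 kcal/mol and leaves 0.1 kcal/mol: within the allowance. This step belongs to the 92 steps counted.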